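`C[c:7]1nc[cH:6][n:5][n:8]1.CO[C:1]#[CH:3]`

A methyl group sits on C7 of the six-membered ring of `C[c:7]1nc[cH:6][n:5][n:8]1`, and a hydrogen sits on C6; a methoxy group sits on C1 of the alkyne `CO[C:1]#[CH:3]`, and a hydrogen sits on C3. The reaction as drawn is `C[c:7]1nc[cH:6][n:5][n:8]1.CO[C:1]#[CH:3]>>CO[c:1]1[cH:6]cn[c:7](C)[cH:3]1.[N:5]#[N:8]`. The step drawn here, read from left to right, is a Diels-Alder reaction of a triazine or pyridazine with an alkyne in which dinitrogen leaves in the same kinetic step. From the saddle point the path followed at this level leads down to the aromatic ring and dinitrogen and passes the bicyclic adduct's geometry without stopping at a minimum. The triazine ring holds three nitrogen atoms: N5 and N8 are neighbours, and the third stands between C7 and an unlabelled ring carbon that bears a hydrogen. C7 and C6 lie opposite each other across this ring. Two bonds form, C7-C3 and C6-C1, and two bonds break, C7-N8 and N5-C6. N5 and N8 leave as dinitrogen, `N#N`, whose two atoms share a triple bond. C3-C1, drawn as a triple bond in the alkyne, is a ring bond of the product `CO[c:1]1[cH:6]cn[c:7](C)[cH:3]1`. This product is a pyridine, a six-membered ring with one nitrogen atom, in which C1 bears the methoxy group, C7 the methyl group, and C3 and C6 a hydrogen each. Both barriers are electronic energies in the gas phase, counted from the separated molecules, on geometries from B3LYP-D3(BJ)/def2-SVP. Between B3LYP/def2-SVP and B3LYP-D3(BJ)/def2-SVP this step's barrier moves by -7.8 kcal/mol: from 27.1 kcal/mol to 19.3 kcal/mol. Over 296 steps of the class, computed alike, that change has a median of -10.0 kcal/mol; its middle eight tenths run from -11.9 kcal/mol to -8.5 kcal/mol: this step lies over the upper end of that span. For a next step computed alike expect the barrier at B3LYP-D3(BJ)/def2-SVP within 1.9 kcal/mol of its barrier at B3LYP/def2-SVP plus the class's median: eight of ten or more of the steps counted came within the allowance. By themselves this step's two barriers differ by 7.8 kcal/mol; counting the median in, the sum is 17.1 kcal/mol, the distance 2.2 kcal/mol: outside the allowance. The 296 steps counted include this step.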